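What does the barrier of this step read in two kinds of calculation, and what do I allow for on a next step of its class?

Start with the groups as they stand on the reacting atoms, in the labelled reaction: `C[B:1](C)[CH2:2]/[CH:7]=[CH:4]/c1ccc(Br)cc1>>C[B:1](C)[C@@H:4](c1ccc(Br)cc1)[CH:7]=[CH2:2]`. The step drawn here, read from left to right, is a 1,3-borotropic shift of an allylboron compound.

Let us go through the drawing slowly. In the reactant, boron B1 carries two methyl groups and one further carbon, the methylene carbon C2. Those three carbons are all it bears: no fourth group stands on boron, and the drawing shows no formal charge anywhere. C2 holds two hydrogens and is joined by a single bond to C7. C7 holds one hydrogen and is joined to C4 by a double bond, drawn trans. C4 holds one hydrogen and the aryl group, a benzene ring with bromine at the position para to C4. So C2, C7 and C4 form a chain of three carbons with boron at one end and the aryl group at the other.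

Which bonds have to change? Read the labels on the two sides. Boron B1 leaves C2 and ends up on C4: the bond B1-C4 forms and the bond B1-C2 breaks. C2-C7 rises to a double bond, and C7-C4 drops to a single bond. The two methyl groups stay on boron, the bromine stays on its ring, and no hydrogen changes its place.

What is new in the product is a terminal vinyl group, with C7 doubly bonded to the methylene end C2. C4 now bears four different groups, namely boron, the aryl ring, C7 and a hydrogen, and it is drawn with one defined configuration. Reactant and product hold the same atoms: one molecule goes in and one comes out.

Counted from the reactant at its lowest located minimum: electronic energies, gas phase, geometries from B3LYP-D3(BJ)/def2-SVP throughout. This step's barrier reads 18.7 kcal/mol at B3LYP/def2-SVP and 16.3 kcal/mol at B3LYP-D3(BJ)/def2-SVP, a move by -2.4 kcal/mol. Its class, 47 steps computed alike, has a median of -2.5 kcal/mol for that change, with eight of ten from -3.0 kcal/mol to -1.5 kcal/mol: this step lies inside that span. The barrier at B3LYP/def2-SVP with the class's median added came within 1.0 kcal/mol of the barrier at B3LYP-D3(BJ)/def2-SVP in eight of ten or more of these steps: allow for as much on a next step of the class. For this step too the sum came within the allowance: 16.2 kcal/mol, 0.1 kcal/mol from its barrier at B3LYP-D3(BJ)/def2-SVP.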